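The substrate `CO[C:3](=[O:6])[C:4](C)(C)[NH2:1]` carries, on the quaternary carbon C4, two methyl groups and the amino nitrogen N1. Next to C4 stands the ester carbon C3, which bears a methoxy group and the carbonyl oxygen O6. In the product `CO[C:3]1([NH2:1])[O:6][C:4]1(C)C` the same atoms are joined differently: C3, C4 and O6 make up a three-membered ring, the two methyl groups remain on C4, and C3 now holds both the methoxy group and the amino group. Read off the drawings, C3-N1 forms, C4-O6 forms and C4-N1 breaks, while C3-O6 drops to a single bond. The reacting atoms N1, C3, O6 and C4 form a ring of four atoms at the transition state.

From the structures alone, the forecaster reasoned that the lone pair on nitrogen would start the change by leaning toward the carbonyl carbon. It reasoned that a bridged arrangement would result, with nitrogen partly bound to both carbons. Only with that bridge in place, the forecaster thought, would the oxygen be able to attack the carbon bearing the methyl groups. The path was therefore expected to have a leading nitrogen stage and a trailing oxygen stage over a single saddle. The forecaster judged that the product would lie high above the reactant, so that the transition state should look like the product. The forecaster argued that giving up the carbonyl group for a small ring, with no outside help for any separation of charge, should make the barrier very high.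

Two conventions are needed for what comes next. For the energetics, energies are given in electronic energy at B3LYP-D3(BJ)/def2-SVP in the gas phase, unless something else is named, and a barrier is counted from the minimum at the reactant end of the path. For the electronic description, charges are IAO charges and bond orders are Wiberg bond orders in the IAO basis.

The place to look at in the middle of the path is the nitrogen atom, which sits between its old partner C4 and its new partner C3, with O6 still at a distance from C4. In the calculation, 50% into the stretch of the path in which the bonds change, the electronic energy at B3LYP-D3(BJ)/def2-SVP in the gas phase stands at 73.1 kcal/mol above the minimum at the reactant end of the path; C3-N1 is 1.51 Å long (bond order 0.80), C4-O6 is 2.34 Å long (0.17), C4-N1 is 2.16 Å long (0.39). The saddle point stands close by: the transition state comes at 55% of the stretch of the path in which the bonds change. On its position, the blind forecast that the transition state would be late does not hold: judged by how far the bond changes have come, the transition state is central.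

What remains to be followed is the closure of the three-membered ring, that is, the distance between O6 and C4 once the nitrogen has settled on C3. Toward the product end, 99% into the stretch of the path in which the bonds change, the electronic energy at B3LYP-D3(BJ)/def2-SVP in the gas phase stands at 50.3 kcal/mol above the minimum at the reactant end of the path; C3-N1 is 1.43 Å long (bond order 1.00), C4-O6 is 1.71 Å long (0.75), C4-N1 is 2.51 Å long (0.04).

The sequence of the individual bond changes can be located bond by bond. For the new bond to nitrogen, C3-N1 reaches half of its change at 29% of the stretch of the path in which the bonds change; for the bond that closes the ring, C4-O6 reaches half of its change at 71% of that stretch. The blind forecast that C3-N1 would change before C4-O6 along the path holds: along the path C3-N1 changes before C4-O6. For the bond that is given up, C4-N1 reaches half of its change at 44% of the stretch of the path in which the bonds change, and along the path C4-O6 lags behind C4-N1. Concerning the shape of the profile, the blind forecast that the path would run in two stages does not hold: the path runs in one stage.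

There remains the height of the saddle point. The path itself has a barrier of 73.5 kcal/mol in electronic energy above the minimum at the reactant end of the path at B3LYP-D3(BJ)/def2-SVP in the gas phase. A single-point evaluation on the same geometries yields a barrier of 75.2 kcal/mol in electronic energy above the minimum at the reactant end of the path at ωB97M-V/def2-TZVP//B3LYP-D3(BJ)/def2-SVP in the gas phase. As to the height, the blind forecast of 78.0 kcal/mol for the barrier in electronic energy above the minimum at the reactant end of the path at B3LYP-D3(BJ)/def2-SVP in the gas phase lies 4.5 kcal/mol over the calculated value.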